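The question is how high the barrier of this step lies and how long the two breaking bonds are at its transition state.

The forecaster could see only the structures and the bonds that change, and it could see no number of the calculation. The step is drawn as `[CH3:1][C:4](C)([O:5][C:9](=[O:3])N(Cn1c(-c2cccc(OC(F)(F)F)c2)nnn1)c1nonc1C(=O)OC)C>>O(C)C(=O)c1nonc1N(Cn1nnnc1-c1cccc(OC(F)(F)F)c1)[C:9](=[O:5])[OH:3].[CH2:1]=[C:4](C)C`. In kind, the step is a loss of isobutene from a tert-butyl carbamate.

In the reactant, C9 carries O3 as its carbonyl oxygen, and it also carries O5 and a nitrogen. O5 is bonded to C4, a carbon with three methyl groups. C1 is one of those methyl carbons, and H1 sits on it. O3-H1 forms, O5-C4 breaks and C1-H1 breaks. C9-O3 becomes single, while C9-O5 and C4-C1 each rise to a double bond.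

The forecaster reasoned that O3 would act as an internal base and take H1 from C1. It expected O5-C4 to stretch well ahead of the proton transfer. The forecaster pictured a tight ion pair of a tert-butyl cation and a carbamate anion, with the cation passing a proton to O3. The forecaster reasoned that the tertiary centre would stabilise this positive charge well, so O5-C4 should be very long and C1-H1 only moderately stretched.

For the barrier, the forecaster argued that the furazan ring with its ester group and the methylene bearing the tetrazole would draw the nitrogen lone pair away from the carbonyl. It reasoned that this should make the carbamate a better leaving anion and lower the barrier relative to a simple dialkyl carbamate. The forecaster judged that this effect should outweigh a slightly reduced basicity of O3. It expected the free energy barrier to lie close to the enthalpy barrier because ring constraint should be offset by the loosening of the breaking bond.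

The energies and geometries come from OrbMol v2, which is a neural network potential. The potential mimics ωB97M-V with def2-TZVPD. Every electronic energy includes a correction from a small network trained on similar steps at the potential's target DFT level. On the energies, counting starts at the path's first minimum, with gas-phase free energy (298 K and 1 atm, low modes after Grimme).

This step has a barrier that comes to 32.6 kcal/mol. The blind guess of 32.0 kcal/mol for the barrier was 0.6 kcal/mol too low. Across the step the computation finds an energy of reaction of 9.7 kcal/mol from one end of the path to the other, with the products still together as one complex. A single starting conformer underlies the barrier.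

Now the bonds. On these, GFN2-xTB gave the Wiberg bond orders. Around C9 the optimised structure has C9-O3 with a bond order of 1.36 at the saddle and C9-O5 with a bond order of 1.52. The two carbons of the alkene appear with C4-C1 with a bond order of 1.39. The bond that forms has O3-H1 with a bond order of 0.26. Its length appears as O3-H1 measuring 1.43 Å at the saddle point, beside O3-H1 at 0.98 Å at the product end.

The carbon-oxygen bond that breaks has O5-C4 with a bond order of 0.11 in the transition structure. Its two lengths are O5-C4 measuring 1.48 Å at the path's reactant end and O5-C4 measuring 2.33 Å at the saddle point. The forecast of 2.40 Å for O5-C4 ended up 0.07 Å too long.

The carbon-hydrogen bond that breaks has C1-H1 with a bond order of 0.54. Its two lengths are C1-H1 measuring 1.09 Å at the path's reactant end and C1-H1 measuring 1.25 Å at the saddle. The forecast of 1.30 Å for C1-H1 came out 0.05 Å too long. The correction enters the electronic energy only, and the thermal terms are the potential's own.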